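Around the reacting atoms stand a sulfonyl sulfur, a methoxy group and a ring double bond: `CO[C@@H:1]1[CH:8]=[CH:4][CH2:6][S:3]1(=O)=O>>CO/[CH:1]=[CH:8]\[CH:4]=[CH2:6].O=[S:3]=O`.

The step drawn here, read from left to right, is a cheletropic loss of sulfur dioxide from a 3-sulfolene to a diene.

What sits at each reacting atom? The ring has five members. S3 carries two oxygens and is bonded to both C1 and C6. C1 is a stereocentre bearing the methoxy group and one hydrogen, and C6 is a methylene carbon. C8 and C4 each carry one hydrogen and share the ring's double bond.

Which bonds change? C1-S3 and C6-S3 break, and S3 leaves with its two oxygens as sulfur dioxide. C1-C8 rises to a double bond, C4-C6 rises to a double bond, and C8-C4 drops to a single bond.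

What becomes of C1? The stereocentre is gone: C1 is an alkene carbon of the diene, drawn with the methoxy oxygen cis to C4 across C1-C8.

Nothing was optimised in a solvent model: the gas-phase geometries are kept, and the energy in such a model is computed on them as they are; all barriers rest on electronic energies from B3LYP-D3(BJ)/def2-SVP; a barrier is counted from the reactant at its lowest located minimum.

This step's barrier is 14.2 kcal/mol in the gas phase and 14.3 kcal/mol in a conductor-like polarizable continuum model of toluene, a shift of +0.1 kcal/mol with the change of medium.

Across the 494 steps counted in this class, eight of ten shifts lie from +0.1 kcal/mol to +1.2 kcal/mol, around a median of +0.7 kcal/mol; this step is one of the counted; it lies at the lower edge of that span.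

Should a further step of the class come up, its barrier in the gas phase plus 0.7 kcal/mol stands for the one in the conductor-like model of toluene, plus or minus 0.6 kcal/mol, the farthest that the span runs from its median; no error of a continuum model is in that margin, only the spread of the shift; more than half of the median shift is margin here (0.6 kcal/mol of 0.7 kcal/mol): the direction carries to a further step, the size much less so.

On the present step 14.2 kcal/mol plus 0.7 kcal/mol comes out at 14.9 kcal/mol; computed in the conductor-like model of toluene, the barrier is 14.3 kcal/mol; the gap, 0.6 kcal/mol, lies inside the margin; the barrier in the gas phase, left as it is, lies 0.1 kcal/mol from the value computed in the conductor-like model of toluene: nearer than the rule's estimate. B3LYP-D3(BJ)/def2-SVP puts this step's gas-phase barrier too low: on the same geometries ωB97M-V/def2-TZVP gives 28.2 kcal/mol.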